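`CC(C)(C)[C:3]1=[C:10](c2ccco2)[C:7](=[O:5])[C:6](=[O:9])[O:1]1>>CC(C)(C)[C:3]([C:10](c1ccco1)=[C:7]=[O:5])=[O:1].[C-:6]#[O+:9]`

`CC(C)(C)[C:3]1=[C:10](C(F)(F)F)[C:7](=[O:5])[C:6](=[O:9])[O:1]1>>CC(C)(C)[C:3]([C:10](C(F)(F)F)=[C:7]=[O:5])=[O:1].[C-:6]#[O+:9]`

Each of the two reactions drawn here, read from left to right, is a loss of carbon monoxide from a furan-2,3-dione to an alpha-oxoketene.

The single change between the two structures is the group on C10: a furan ring joined through its carbon next to the ring oxygen in the 2-furyl member, and a carbon with three fluorines in the trifluoromethyl member. Everything else in the drawings is shared. Each reactant is a five-membered ring of one oxygen and four carbons. Going round the ring from the oxygen: O1, C3, C10, C7, C6, and back to O1. C3 carries a tert-butyl group and is double-bonded to C10. C7 is a carbonyl carbon with O5, and C6 is a carbonyl carbon with O9, bonded to O1.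

Two bonds break, O1-C6 and C6-C7, and none forms. C6 leaves the ring with O9 attached, as carbon monoxide, the second product, and C6-O9 rises to a triple bond. What stays behind is an open chain. C7-C10 rises to a double bond, which makes C7 the central carbon of the ketene. C10-C3 drops to a single bond. O1-C3 rises to a double bond, and C3 is now a ketone carbon still bearing the tert-butyl group.

The varied group sits on neither broken bond. Its carrier, C10, is bonded to C7, an atom that loses a bond, and it stays on C10 in the ketene product.

The barriers are given in electronic energy, in the gas phase; the energies at both levels rest on the geometries optimised at B3LYP-D3(BJ)/def2-SVP; two barriers that lie 1.0 kcal/mol or less apart count as too close to call; for either member a barrier is the height above the reactant at its lowest located minimum.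

At B3LYP-D3(BJ)/def2-SVP one finds a barrier of 34.8 kcal/mol for the 2-furyl member and of 33.4 kcal/mol for the trifluoromethyl member: the trifluoromethyl member has the lower barrier, by 1.4 kcal/mol.

The 2-furyl member comes to a barrier of 30.3 kcal/mol at B3LYP-D3(BJ)/def2-TZVP, the trifluoromethyl member to one of 30.1 kcal/mol: the two lie 0.2 kcal/mol apart, too close to call.

Between B3LYP-D3(BJ)/def2-SVP and B3LYP-D3(BJ)/def2-TZVP the two barriers move by -4.5 kcal/mol (the 2-furyl member) and -3.3 kcal/mol (the trifluoromethyl member); with its sign, as the trifluoromethyl member's barrier less the 2-furyl member's, the gap reads -1.4 kcal/mol and then -0.2 kcal/mol: a move of 1.2 kcal/mol.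

For the 345 pairs counted in this class, which 238 reactions make up, a gap moves by 0.2 kcal/mol in the median where a barrier moves by 3.4 kcal/mol (sizes alone), and by 0.7 kcal/mol or less in eight pairs of ten; where the gap is called at B3LYP-D3(BJ)/def2-SVP, in 196 pairs, the order holds at B3LYP-D3(BJ)/def2-TZVP in 179, turns in none and is too close to call in 17; this pair is among those counted.

Where a further pair of the class comes in, carry the gap over from B3LYP-D3(BJ)/def2-SVP to B3LYP-D3(BJ)/def2-TZVP unchanged and allow 0.7 kcal/mol, which covers eight cases of ten; the barriers themselves move at least twice as far: 3.4 kcal/mol in the median against 0.2 kcal/mol; these numbers leave aside how near either level comes to the truth.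

Here the gap moves by 1.2 kcal/mol, which is beyond the allowance of 0.7 kcal/mol; the trifluoromethyl member has the lower barrier at B3LYP-D3(BJ)/def2-SVP; at B3LYP-D3(BJ)/def2-TZVP the two are too close to call.

How often such an estimate holds was counted on some computed cases of the class; for further cases it may hold less often.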